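A forecaster was shown the drawn structures, the list of changing bonds, the level of theory and the medium; no number of the calculation was shown. The step is `O=[N:1][CH:2](O)[CH2:7][NH2:9]>>O[CH:2]=[CH2:7].O=[N:1][NH2:9]`. The reactant `[NH2:9][CH2:7][CH:2](O)[N:1]=O` has a chain of four reacting atoms. N1 belongs to the nitroso group and is bonded to C2. C2 bears the hydroxyl group and is bonded to the methylene carbon C7. C7 bears the amino nitrogen N9. On the product side stand two molecules, `[CH2:7]=[CH:2]O` and `[NH2:9][N:1]=O`. Between the two pictures N9-N1 forms, C2-N1 breaks and C7-N9 breaks, while C2-C7 rises to a double bond. N1, C2, C7 and N9 therefore make up a ring of four atoms at the saddle point.

The forecaster reasoned that a four-membered exchange of two single bonds is unfavourable in its orbitals, so that the barrier should be high. It thought that the lone pair on N9 would attack N1 as a nucleophile, and that this polar character would soften the barrier somewhat against a pure hydrocarbon case. The forecaster argued that the hydroxyl group would push electron density toward the growing double bond and would stabilise positive charge building up on C2. It reasoned that the nitroso oxygen would take up density as N9 approaches N1. On the geometry, the forecaster expected C2-N1 to be stretched beyond a single bond without being cleaved. It expected N9-N1 to be longer than the nitrogen-nitrogen single bond of the product. The forecaster concluded that both bonds would be partly changed at the saddle point, and that the transition state should therefore be central.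

Now the calculated geometry. In the ring of four atoms the calculation gives 1.79 Å for N9-N1 and 2.05 Å for C2-N1 and 2.03 Å for C7-N9 at the transition state. On the two breaking bonds: C2-N1 at the transition state, 2.05 Å, and C7-N9, 2.03 Å, are about the same. A length alone leaves open what share of a bond is present, and for that question bond orders are Wiberg bond orders in the IAO basis and charges are IAO charges, at B3LYP-D3(BJ)/def2-SVP on the data set's geometries. The calculation gives an N9-N1 bond order of 0.73 at the transition state, a C2-N1 bond order of 0.40 and a C7-N9 bond order of 0.39. The carbon-carbon link of the ring shows a C2-C7 bond order of 1.33. Expressed as shares of the change between reactant and product, N9-N1 has made 54% of its change in bond order, and C2-N1 has made 59% of its change in bond order. For the third bond, C7-N9 has made 62% of its change in bond order. Over the whole ring, on average the three forming and breaking bonds stand at 59% of their change in bond order. The charges that the calculation gives are 0.10 e on N1 and -0.49 e on N9. On the two carbons it gives 0.03 e on C2 and -0.13 e on C7.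

The remaining question is how high this ring of four atoms stands in energy. For the energies, what follows is electronic energy at B3LYP-D3/TZVP in the gas phase wherever nothing else is named, with each barrier counted from the reactant as the data set optimised it on its own. The saddle point and the energies, at B3LYP-D3/TZVP, come from the RGD1 data set, which assigned the saddle point to this reaction with a trained classifier and reports no path followed from it at a DFT level; ours, on the data set's geometries, are the bond orders and charges, at B3LYP-D3(BJ)/def2-SVP. The calculation gives a barrier of 61.9 kcal/mol in electronic energy at B3LYP-D3/TZVP in the gas phase (above the reactant as the data set optimised it on its own). For the balance between the two sides it gives a reaction energy of 13.4 kcal/mol in electronic energy at B3LYP-D3/TZVP in the gas phase (between the molecules of the two sides, each as the data set optimised it on its own). For the back reaction, in which the two product molecules combine, it gives a reverse barrier of 48.5 kcal/mol in electronic energy at B3LYP-D3/TZVP in the gas phase (above the separate products, each as the data set optimised it on its own).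

The verdicts come item by item. On the forming nitrogen-nitrogen bond: the blind forecast of 1.90 Å for N9-N1 at the transition state is 0.11 Å longer than the calculated value and counts as a hit. On the breaking bond to the nitroso nitrogen: the forecast of 2.10 Å for C2-N1 is 0.05 Å longer than the calculated value and counts as a hit. On the position of the saddle point: the blind forecast that the transition state would be central holds: this is a central transition state. On the height of the barrier: the blind forecast of 45.0 kcal/mol for the barrier in electronic energy at B3LYP-D3/TZVP in the gas phase (above the reactant as the data set optimised it on its own) lies 16.9 kcal/mol under the calculated value.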